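Look at `C[C:8](=[O:6])[O:9][CH2:2][CH2:4]OC=O` with me and read what sits where. An acetate group hangs on the methylene carbon C2 through the oxygen O9. C8 is the acetate carbon, and O6 is its doubly bonded oxygen. Next to C2 stands C4, which carries the hydrogen H4 and a formyloxy group. What has to happen to reach `C[C:8]([OH:6])=[O:9]` and `O=CO[CH:4]=[CH2:2]`? H4-O6 forms. H4-C4 breaks, and C2-O9 breaks. In the drawings C4-C2 rises to a double bond, O9-C8 rises to a double bond, and C8-O6 drops to a single bond. Count the atoms that take part: O6, C8, O9, C2, C4 and H4. At the transition state the reacting atoms form a ring of six atoms.

What would you say with the structures alone in hand? A forecaster who saw no numbers reasoned that a cyclic shift of this kind should have no intermediate, so the path should run in one stage. It reasoned that two bonds would have to be partly undone before the new bonds could pay anything back, so the climb was expected to be costly. The forecaster thought the formyloxy group on C4 would help the hydrogen shift and would hinder the departure of the acetate, and it reasoned that these effects should cancel. The forecaster judged C2-O9 to be the weaker bond and expected it to change before H4-C4. The transition state was expected to be central.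

Now walk along the path. Two conventions come at the start: barriers are counted from the minimum at the reactant end of the path; unless something else is named they are given in electronic energy, in the gas phase, at B3LYP-D3(BJ)/def2-SVP. Also, by bond order is meant the Wiberg bond order in the IAO basis, by charge the IAO charge.

Where do the atoms stand at the reactant end of the stretch? Watch the distance from H4 to the acetate oxygen and the two bonds that are to go: at 1% of the stretch of the path in which the bonds change the electronic energy at B3LYP-D3(BJ)/def2-SVP in the gas phase is 16.5 kcal/mol above the minimum at the reactant end of the path, with H4-O6 at 1.84 Å (bond order 0.04), H4-C4 at 1.09 Å (0.88), C2-O9 at 1.56 Å (0.87).

From there keep your eye on the hydrogen and ask where the top lies. The calculation finds that the transition state lies at 53% of the stretch of the path in which the bonds change. How far have the two breaking bonds come there? H4-C4 and C2-O9 are about equally far along at the transition state. On the location of the top, the blind forecast that the transition state would be central holds: judged by how far the bond changes have come, the transition state is central.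

How high is that top? The path's own summit amounts to a barrier of 49.9 kcal/mol in electronic energy above the minimum at the reactant end of the path at B3LYP-D3(BJ)/def2-SVP in the gas phase. Single-point energies on the same geometries yield a barrier of 54.8 kcal/mol in electronic energy above the minimum at the reactant end of the path at ωB97M-V/def2-TZVP//B3LYP-D3(BJ)/def2-SVP in the gas phase. As for the height, the blind forecast of 47.0 kcal/mol for the barrier in electronic energy above the minimum at the reactant end of the path at B3LYP-D3(BJ)/def2-SVP in the gas phase was 2.9 kcal/mol too low.

Now to the product end. Look at where H4 has arrived and at what remains between C2 and O9: at 94% of the stretch of the path in which the bonds change the electronic energy at B3LYP-D3(BJ)/def2-SVP in the gas phase is 30.2 kcal/mol above the minimum at the reactant end of the path, with H4-O6 at 0.98 Å (bond order 0.77), H4-C4 at 1.86 Å (0.06), C2-O9 at 2.18 Å (0.08).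

Do the bonds change in a single sweep? The blind forecast that the path would run in one stage holds: along the path the bonds change in one stage.

And which of the two breaking bonds goes first? Turning to the sequence: the forecast that C2-O9 would change before H4-C4 along the path stays open: the calculation does not settle it.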